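`C[N:9]1[CH2:2][C@@H:1](C(F)(F)F)[C:7]1=O`

The question is what two kinds of calculation on one set of geometries give for the barrier of this step, and what to allow for on a next step of its class. Around the drawn ring, C1 carries a trifluoromethyl group and one hydrogen, C2 is a methylene carbon, C7 is a carbonyl carbon, and N9 carries a methyl group. The step as drawn is `C[N:9]1[CH2:2][C@@H:1](C(F)(F)F)[C:7]1=O>>C[N:9]=[C:7]=O.FC(F)(F)[CH:1]=[CH2:2]`. The step drawn here, read from left to right, is a [2+2] cycloreversion of a beta-lactam to an alkene and an isocyanate. The reactant is a four-membered ring in which N9 is bonded to C2 and C7, and C1 is bonded to C2 and C7; C1 is its one stereocentre. Two ring bonds break: C1-C7 and C2-N9. C1-C2 rises to a double bond in the new alkene, where C1 bears the trifluoromethyl group and one hydrogen. N9-C7 rises to a double bond in methyl isocyanate, where C7 is doubly bonded to both N9 and oxygen. Barriers from the reactant at its lowest located minimum, in electronic energy, in the gas phase, on geometries optimised at B3LYP-D3(BJ)/def2-SVP. This step's barrier reads 58.9 kcal/mol at B3LYP-D3(BJ)/def2-SVP and 53.8 kcal/mol at B3LYP-D3(BJ)/def2-TZVP, a move by -5.1 kcal/mol. Its class, 43 steps computed alike, has a median of -4.8 kcal/mol for that change, with eight of ten from -5.3 kcal/mol to -4.2 kcal/mol: this step lies inside that span. Add the class's median to a barrier at B3LYP-D3(BJ)/def2-SVP: in eight of ten or more of these steps the sum lay within 0.6 kcal/mol of the barrier at B3LYP-D3(BJ)/def2-TZVP; on a next step of the class allow for as much. Left as it stands, this step's 58.9 kcal/mol at B3LYP-D3(BJ)/def2-SVP lies 5.1 kcal/mol from its barrier at B3LYP-D3(BJ)/def2-TZVP; with the median added the sum reads 54.1 kcal/mol and misses by 0.3 kcal/mol: within the allowance. This step is itself among the 43 steps counted.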